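Start with what the drawing shows, and trust nothing else yet. The azide is `Fc1ccc([N:2]=[N+:1]=[N-:7])cc1`: its fluorine-bearing aryl ring sits on N2, N1 stands in the middle of the chain of three nitrogens, and N7 at the end carries no group. The alkyne is `CC(=O)OCC[C:6]#[CH:8]`: C8 bears a hydrogen, while C6 bears a saturated two-carbon chain that ends in the ester group.

What has to be known next is how these ends can meet. There are two ways. One pairing is `Fc1ccc([N:2]=[N+:1]=[N-:7])cc1.CC(=O)OCC[C:6]#[CH:8]>>CC(=O)OCC[c:6]1[n:7][n:1][n:2](-c2ccc(F)cc2)[cH:8]1`. In it N2-C8 and N7-C6 form, and the product is `CC(=O)OCC[c:6]1[cH:8][n:2](-c2ccc(F)cc2)[n:1][n:7]1`, with C8 standing between the ring atoms that carry the aryl ring and the chain. This is the path with the substituted carbon at terminal nitrogen. The rival pairing is `Fc1ccc([N:2]=[N+:1]=[N-:7])cc1.CC(=O)OCC[C:6]#[CH:8]>>CC(=O)OCC[c:6]1[n:2](-c2ccc(F)cc2)[n:1][n:7][cH:8]1`. Here N2-C6 and N7-C8 form, and the product is `CC(=O)OCCc1cnnn1-c1ccc(F)cc1`, with the aryl ring and the chain on neighbouring ring atoms. This is the path with the substituted carbon at substituted nitrogen. Each path closes a five-membered ring.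

Can the structures alone separate the two pairings? The forecaster reasoned that the aryl ring and the chain would repel each other on neighbouring positions of the forming ring. It mistook N7 for the more nucleophilic end of the azide and N2 for the more electrophilic end, when in an azide the substituted nitrogen is the nucleophilic end and the terminal nitrogen the electrophilic one. It reasoned that C8 would carry the larger share of the occupied pi orbital and that C6 would be the more accepting end. From that mistaken picture of the azide, the forecaster judged that pairing N2 with C8 and N7 with C6 would be the better orbital match. The forecaster expected that the path with the substituted carbon at terminal nitrogen would have the lower barrier, and it also guessed the size of the gap.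

Unless something else is named, an energy here is an electronic energy at ωB97M-V/def2-TZVP on geometries from B3LYP-D3(BJ)/def2-SVP in the gas phase and a barrier is counted from the separated molecules. In the calculation, on the order of the two barriers, the blind forecast that the substituted carbon at terminal nitrogen path would have the lower barrier holds: the barrier in electronic energy above the separated molecules at ωB97M-V/def2-TZVP//B3LYP-D3(BJ)/def2-SVP in the gas phase on the substituted carbon at substituted nitrogen path, 19.4 kcal/mol, is higher than that on the substituted carbon at terminal nitrogen path, 18.1 kcal/mol. The blind forecast of 1.2 kcal/mol for the gap by which the substituted carbon at terminal nitrogen path would lie below the other, both barriers taken in electronic energy above the separated molecules at ωB97M-V/def2-TZVP//B3LYP-D3(BJ)/def2-SVP in the gas phase, came out 0.1 kcal/mol too small, which counts as a hit. The substituted carbon at terminal nitrogen path is favoured over the substituted carbon at substituted nitrogen path, of the paths computed: the barrier in electronic energy above the separated molecules at ωB97M-V/def2-TZVP//B3LYP-D3(BJ)/def2-SVP in the gas phase of the substituted carbon at substituted nitrogen path lies 1.3 kcal/mol above that of the substituted carbon at terminal nitrogen path.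

A gap is a bare number, though. What sets the two transition states apart? The term for judging bonds needs fixing here: by bond order is meant the Wiberg bond order in the IAO basis, at B3LYP-D3(BJ)/def2-SVP. On each path the reacting atoms form a ring of five atoms at the transition state. How far along the way to product does that structure stand? The transition state is early in both paths.

Now the new bonds, one path at a time. Are N2-C8 and N7-C6 equal in length? N2-C8 at the transition state of the substituted carbon at terminal nitrogen path, 2.16 Å, and N7-C6, 2.17 Å, are about the same. Bond orders give another test: N2-C8 has covered 24% of the way to its product bond order at the transition state of the substituted carbon at terminal nitrogen path, and N7-C6 has covered 23% of the way to its product bond order. Do those two figures separate the bonds? N2-C8 and N7-C6 are about equally far along at the transition state of the substituted carbon at terminal nitrogen path.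

The same questions go to the rival path. N7-C8 at the transition state of the substituted carbon at substituted nitrogen path, 2.09 Å, is shorter than N2-C6, 2.25 Å. By bond order, N2-C6 has covered 20% of the way to its product bond order at the transition state of the substituted carbon at substituted nitrogen path, and N7-C8 has covered 26% of the way to its product bond order.

One more question is how the barriers stand at the level that supplied the geometries. The barrier in electronic energy above the separated molecules at B3LYP-D3(BJ)/def2-SVP in the gas phase on the substituted carbon at terminal nitrogen path, 11.5 kcal/mol, and that on the substituted carbon at substituted nitrogen path, 12.5 kcal/mol, are about the same. And what of the energy between the two sides of each reaction? The reaction energy in electronic energy between the separate, relaxed molecules of the two sides at ωB97M-V/def2-TZVP//B3LYP-D3(BJ)/def2-SVP in the gas phase on the substituted carbon at terminal nitrogen path, -73.4 kcal/mol, and that on the substituted carbon at substituted nitrogen path, -73.1 kcal/mol, are about the same.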